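Start with what hangs on the reacting atoms in `COC[C:4]1=[CH:7][C@@H:8](C)[O:3]1>>COC[C:4](/[CH:7]=[CH:8]/C)=[O:3]`: a methoxymethyl group sits on C4, a methyl group and one hydrogen sit on C8, and C7 carries one hydrogen. As drawn, from left to right, this step is a four-electron ring opening of a 2H-oxete. The reactant holds a four-membered ring of one oxygen and three carbons. Going round it, O3 is bonded to C4 and to C8, C4 is joined to C7 by the ring's one double bond, and C7 is joined to C8 by a single bond. C4 has the methylene of the side chain outside the ring, and that methylene carries the methoxy oxygen, one carbon away from C4. C8 is the saturated ring carbon and the one stereocentre in the molecule: it bears O3, C7, the methyl group and its hydrogen. The methoxy group, the methyl group and the ring hydrogens keep their places through the step, and no bond to any of them changes in the drawing. The change touches four bonds among the ring atoms. O3-C8 breaks. O3-C4 rises to a double bond. C7-C8 rises to a double bond. C4-C7 drops to a single bond. No new pair of atoms becomes bonded. What is new in `C/[CH:8]=[CH:7]/[C:4](=[O:3])COC` is an open chain with a ketone at C4 and a trans alkene between C7 and C8, which bears the methyl group; the stereocentre at C8 is gone. Counted from the reactant at its lowest located minimum: electronic energies, gas phase, geometries from B3LYP-D3(BJ)/def2-SVP throughout. Between B3LYP-D3(BJ)/def2-SVP and ωB97M-V/def2-TZVP this step's barrier moves by +2.4 kcal/mol: from 22.0 kcal/mol to 24.4 kcal/mol. That move has a median of +3.3 kcal/mol in its class (206 steps computed alike) and runs from +2.5 kcal/mol to +4.7 kcal/mol in eight of ten: this step lies under the lower end of that span. What to allow for on a next step of this class computed alike: 1.4 kcal/mol around the barrier at B3LYP-D3(BJ)/def2-SVP with the class's median added, as in eight of ten or more of these steps. Held against this step: the sum, 25.3 kcal/mol, lies 0.9 kcal/mol from the barrier at ωB97M-V/def2-TZVP, 24.4 kcal/mol: inside the allowance.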